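The forecaster's first thought on seeing the structures is that a carbonyl group would have to add over a vinylic bond to hydrogen. Let us put the two reactants on the board before we go through that reasoning: `C[CH:9]=[O:1]` and `[H]/N=C(\N)C[CH:7]=C`. The product we draw beside them is `[H]/N=C(\N)C[C:7](=C)[CH:9](C)[OH:1]`. Reading the drawings side by side, C9-C7 forms, O1-H7 forms, C7-H7 breaks, and C9-O1 drops to a single bond. C7 keeps its double bond to the terminal methylene carbon on both sides of the arrow. The amidine group sits one saturated methylene away from C7.

Now the reasoning from the structures alone. The forecaster reasoned that C7, H7, O1 and C9 would have to sit in one small ring, and it thought that orbital overlap in such a ring would be poor. It expected the vinylic bond to hydrogen to be a strong one to give up. The hydrogen would have to shift almost sideways onto an oxygen lone pair while the two carbons approach each other. The forecaster judged that the amidine group could neither conjugate with the alkene nor polarise it, since a saturated carbon stands between them. The methyl group on C9 was thought to take a little electrophilicity away from the carbonyl carbon. From all this the forecaster concluded that the barrier should be a high one with nothing to relieve it. On the geometry, the forecaster pictured the new carbon-carbon bond about as much made as unmade, and it pictured the new bond from oxygen to hydrogen as somewhat advanced. With bond making and bond breaking both expected to be partway, the forecaster assumed a central transition state.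

The saddle point and the energies are the RGD1 data set's: electronic energies at B3LYP-D3/TZVP in the gas phase, each side as the set optimised it, each molecule on its own. The set assigned the saddle point to this reaction with a trained classifier and reports no path followed from it at a DFT level. Bond orders (Wiberg, IAO basis) and IAO charges are ours, at B3LYP-D3(BJ)/def2-SVP on the set's geometries.

We begin with the shape at the saddle point, where the reacting atoms form a ring of four atoms. For the carbon-carbon contact the optimised structure has C9-C7 measuring 2.44 Å at the transition state. On that distance, the forecast of 2.15 Å for C9-C7 came out 0.29 Å too short. Next we look at the hydrogen and the oxygen, and here we find O1-H7 measuring 1.06 Å. The forecast of 1.35 Å for O1-H7 came out 0.29 Å too long. The third side of the ring, the bond that H7 gives up, appears as C7-H7 measuring 1.79 Å.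

Lengths are one way of reading this picture; bond orders are another. We write on the board a bond order of 0.28 for C9-C7, a bond order of 0.60 for O1-H7 and a bond order of 0.22 for C7-H7. The carbonyl bond shows a bond order of 1.38 for C9-O1. On how far each forming bond has come: C9-C7 has made 28% of its change in bond order, and O1-H7 has made 69% of its change in bond order. For the breaking bond, C7-H7 has made 77% of its change in bond order. Comparing the carbon-carbon bond with each of the other two, at the transition state, C9-C7 is less advanced than O1-H7, and C7-H7 is further along than C9-C7 at the transition state. How evenly the changes are spread is expressed by a synchronicity of 0.74 at the transition state. Averaging gives us one figure for the whole ring: the three forming and breaking bonds have made 58% of their change in bond order on average at the transition state. As to where the saddle point stands between the two sides, the blind forecast that the transition state would be central holds: this is a central transition state.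

That leaves the energies. Between the two sides of the arrow the data set has a reaction energy that comes to -13.4 kcal/mol. For the way back we note an 87.6 kcal/mol reverse barrier above the product. In the forward direction we arrive at a barrier above the separate reactants that comes to 74.2 kcal/mol. Set against that figure, the blind forecast of 55.0 kcal/mol for the barrier came out 19.2 kcal/mol too low.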